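In `C=[C:8](C)[NH:7]N.N[CH:6]=[O:3]>>C=[C:8](C)[O:3][C@H:6](N)[NH:7]N`, N7-C6 and C8-O3 have to be made and N7-C8 has to be broken: how high is the barrier of that step?

The steps classed with this one are steps that start from two molecules, taken from a public data set and computed anew; they share one pattern of bonds with it: a carbon-nitrogen bond forms, a carbon-oxygen bond forms, a carbon-nitrogen bond breaks and a carbon-oxygen double bond becomes a single bond. The sorting looks at the changing bonds and at which of them share an atom, at nothing beyond in the molecules; the members hold up to 10 non-hydrogen atoms.

Take the two molecules in turn. The first, `C=[C:8](C)[NH:7]N`, is a hydrazine with an isopropenyl group on one nitrogen. That nitrogen is N7, and it bears a hydrogen, an amino group and C8. C8 bears a methyl group and is double-bonded to a methylene carbon. The other molecule, `N[CH:6]=[O:3]`, is formamide: its C6 bears a hydrogen and an amino group and is double-bonded to O3.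

N7-C6 forms between the hydrazine nitrogen and the formamide carbon. C8-O3 forms between the alkenyl carbon and the formamide oxygen. N7-C8 breaks, and C6-O3 drops to a single bond. At the saddle point, N7, C6, O3 and C8 make a ring of four atoms.

What is new in the product, `C=[C:8](C)[O:3][C@H:6](N)[NH:7]N`, is the ether oxygen O3, bonded to C8 and C6. C6 is now a stereocentre bearing a hydrogen, an amino group, O3 and N7. N7 bears C6, a hydrogen and an amino group, and C8 bears O3, the methyl group and the methylene carbon.

Measured from the separated molecules, the two barriers share one level, B3LYP-D3(BJ)/def2-SVP, which also gave geometries and harmonic frequencies; each gas counts as ideal, 1 atm, 298.15 K; in this class two molecules meet at the saddle point. To the electronic barrier are added the changes in zero-point energy and thermal enthalpy and the entropy term, which is minus the temperature times the change in entropy. This step's barrier: 56.5 kcal/mol in electronic energy, 71.0 kcal/mol in free energy; the correction is +14.5 kcal/mol. By itself the entropy term is +14.2 kcal/mol: two molecules that moved freely are one unit at the saddle point, and that motion is now vibration. Four in five of 120 counted steps of the class show a correction from +11.8 kcal/mol to +15.4 kcal/mol, median +14.0 kcal/mol; this step's correction lies inside that range. Adding 14.0 kcal/mol to the electronic barrier of each of these steps gave the one in free energy to within 2.2 kcal/mol in at least four cases in five: the margin to keep. For this step the sum is 70.5 kcal/mol, the computed barrier 71.0 kcal/mol: a gap of 0.5 kcal/mol, inside the margin.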